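The forecaster's first thought on seeing `c1c2c(c(cc1)N1CCN(CC1)CCCOn1[n:6][n:5]c3c(c1=O)cccc3)cccc2.[CH3:8][Br:1]>>c12ccccc2cccc1N1CCN(CC1)CCCOn1c(=O)c2ccccc2[n+:5]([n:6]1)[CH3:8].[Br-:1]` was that two neutral molecules would become a separated cation and anion. The step is a halide displacement at carbon by a pyridine-type ring nitrogen. In the drawn reactant, N5 is bonded to N6 and to the fused benzene ring, and C8 carries bromine. In the drawn products, C8 is bonded to N5, N5 bears a formal positive charge, and bromide stands as a separate anion.

How costly would that separation be? The forecaster reasoned that nothing would stabilize the growing charge. It expected a strongly uphill step with a high barrier. How willing a nucleophile would N5 be? The forecaster argued that N5 would be a poor one. It reasoned that the lone pair would have high s character. It thought that the ring carbonyl and the neighbouring nitrogens would draw density away from N5. The forecaster reasoned that methyl transfer to this weak heteroaromatic nitrogen should cost more than transfer to a good amine.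

What would the transition state look like? The forecaster reasoned that so costly a step should have a late transition state. It expected the carbon-bromine bond to be heavily stretched. It reasoned that the need to build up bromide-like charge would help that stretching. It expected the forming N5-C8 bond to be fairly short.

Now the calculation, and the height of the climb has to be settled before anything else. The origin of both energies and geometries is OrbMol v2 (a neural network potential). Numbers mean gas-phase free energy (1 atm, 298 K, low modes treated after Grimme), counted from the separate molecules, unless noted. How high is the climb? The reactants face a barrier that comes to 42.7 kcal/mol. The blind guess of 43.0 kcal/mol for the barrier proved 0.3 kcal/mol too high. The path was traced from one initial conformer.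

And the bonding at the transition state? Charges and Wiberg bond orders come from GFN2-xTB. The saddle point has C8-Br1 with a bond order of 0.47 in the transition state, N5-C8 with a bond order of 0.45 and N5-N6 with a bond order of 1.44.

What of the distance to bromine? The reactant has C8-Br1 measuring 1.94 Å at the reactant end, and the saddle point has C8-Br1 of length 2.54 Å at the saddle point. The forecast of 2.50 Å for C8-Br1 lay 0.04 Å too short.

One distance remains to be asked about, the one to nitrogen. The product has an N5-C8 length of 1.47 Å at the path's end, and the saddle point has an N5-C8 length of 1.89 Å at the saddle. The forecast of 1.95 Å for N5-C8 ended up 0.06 Å too long. The potential was fitted to ωB97M-V/def2-TZVPD.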